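Let us start with what the drawing shows. We have `C[C:6](=[CH2:1])[O:7][CH2:4]/[CH:3]=[CH:5]/c1ccccc1`. C6 carries a methyl group, the methylene end C1 and the oxygen O7. O7 is tied to the methylene C4, and next along the chain come C3 and C5. C5 bears the phenyl ring. In `C[C:6]([CH2:1][C@@H:5](c1ccccc1)[CH:3]=[CH2:4])=[O:7]` the phenyl carbon C5 is saturated and joined to C1. So C1-C5 forms and O7-C4 breaks. C6-O7 rises to a double bond, and C4-C3 rises to a double bond. C1-C6 drops to a single bond, and C3-C5 drops to a single bond. At the saddle point the reacting atoms form a ring of six atoms, in the boat shape.

What would one expect from the structures alone? The forecaster reasoned that a boat should lie above the corresponding chair. It thought that the phenyl group's conjugation with the neighbouring double bond would be partly given up on the way to the saddle point, and that this would add to the climb. For the reaction energy, the forecaster argued that trading the enol ether for a ketone carbonyl should release energy. It reasoned that the conjugation lost in the product would eat into that release.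

Now we need a convention for the energies: what follows is electronic energy at ωB97M-V/def2-TZVP on geometries from B3LYP-D3(BJ)/def2-SVP in the gas phase wherever nothing else is named, with each barrier counted from the reactant at its lowest located minimum. For this boat saddle point we get a barrier of 35.2 kcal/mol in electronic energy above the reactant at its lowest located minimum at ωB97M-V/def2-TZVP//B3LYP-D3(BJ)/def2-SVP in the gas phase. On the height of the climb, the blind forecast of 37.0 kcal/mol for the barrier in electronic energy above the reactant at its lowest located minimum at ωB97M-V/def2-TZVP//B3LYP-D3(BJ)/def2-SVP in the gas phase came out 1.8 kcal/mol too high, which counts as a hit. Across the two sides we find a reaction energy in electronic energy between the separate, relaxed molecules of the two sides at ωB97M-V/def2-TZVP//B3LYP-D3(BJ)/def2-SVP in the gas phase that comes to -17.5 kcal/mol. The blind forecast of -14.0 kcal/mol for the reaction energy in electronic energy between the separate, relaxed molecules of the two sides at ωB97M-V/def2-TZVP//B3LYP-D3(BJ)/def2-SVP in the gas phase came out 3.5 kcal/mol too high.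

That one saddle point carries several barrier values once we change the level. Side by side, on the geometries optimised at B3LYP-D3(BJ)/def2-SVP, the saddle point's and those of the minima on both sides, the barrier in electronic energy above the reactant at its lowest located minimum in the gas phase comes to 28.4 kcal/mol at B3LYP-D3(BJ)/def2-SVP, 32.5 kcal/mol at B3LYP/6-31G(d), 32.2 kcal/mol at PBE0-D3(BJ)/def2-SVP, 31.2 kcal/mol at PBE0-D3(BJ)/def2-TZVP and 35.2 kcal/mol at ωB97M-V/def2-TZVP. We take the shifts one at a time. To begin, going from B3LYP-D3(BJ)/def2-SVP to B3LYP/6-31G(d)//B3LYP-D3(BJ)/def2-SVP, in electronic energy in the gas phase, raises the barrier, counted from the reactant at its lowest located minimum, by 4.1 kcal/mol. Next, going from B3LYP-D3(BJ)/def2-SVP to PBE0-D3(BJ)/def2-SVP//B3LYP-D3(BJ)/def2-SVP, in electronic energy in the gas phase, raises the barrier, counted from the reactant at its lowest located minimum, by 3.8 kcal/mol. Finally, going from B3LYP-D3(BJ)/def2-SVP to PBE0-D3(BJ)/def2-TZVP//B3LYP-D3(BJ)/def2-SVP, in electronic energy in the gas phase, raises the barrier, counted from the reactant at its lowest located minimum, by 2.8 kcal/mol.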